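`C/[CH:6]=[CH:5]\N.C=[CH:3][NH2:1]`

C6-C3 and C5-N1 have to form and N1-C3 has to break in `C/[CH:6]=[CH:5]\N.C=[CH:3][NH2:1]>>C=[CH:3][C@@H:6](C)[CH:5](N)[NH2:1]`: what does this step look like, and how high is its barrier?

The steps classed with this one are steps that start from two molecules, taken from a public data set and computed anew; they share one pattern of bonds with it: a carbon-carbon bond forms, a carbon-nitrogen bond forms, a carbon-nitrogen bond breaks and a carbon-carbon double bond becomes a single bond. The sorting looks at the changing bonds and at which of them share an atom, at nothing beyond in the molecules; the members hold up to 10 non-hydrogen atoms.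

Take the two molecules in turn. One is a propene with an amino group on its end carbon: C5 bears that amino group and one hydrogen, C6 bears a methyl group and one hydrogen, and the methyl and amino groups are drawn cis across the double bond between C5 and C6. The other is vinylamine, in which C3 bears N1, one hydrogen and a double bond to an unlabelled methylene end, while N1 carries two hydrogens. Nitrogen N1 passes from C3 to C5, C6 takes the place of N1 on C3, and C5-C6 drops to a single bond. At the saddle point, the reacting atoms C3, N1, C5 and C6 form a ring of four atoms. In the product, C5 bears two amino groups, C6 and one hydrogen, and C6 is a stereocentre bearing C5, a methyl group, one hydrogen and the vinyl group that C3 now belongs to.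

Both barriers are electronic energies in the gas phase, counted from the separated molecules, on geometries from B3LYP-D3(BJ)/def2-SVP. This step's barrier is 59.8 kcal/mol at M06-2X/def2-TZVP and 58.6 kcal/mol at ωB97M-V/def2-TZVP: it moves by -1.2 kcal/mol. The class's own record, 217 steps computed alike: a median move of -0.9 kcal/mol, eight of ten from -2.0 kcal/mol to +0.2 kcal/mol: this step lies inside that span. Here the allowance outweighs the class's median move, -0.9 kcal/mol; for a next step computed alike expect the barrier at ωB97M-V/def2-TZVP within 1.1 kcal/mol of its barrier at M06-2X/def2-TZVP plus the class's median: in the class itself that held for eight of ten or more of the steps. Left as it stands, this step's 59.8 kcal/mol at M06-2X/def2-TZVP lies 1.2 kcal/mol from its barrier at ωB97M-V/def2-TZVP; the sum with the median, 58.9 kcal/mol, is 0.3 kcal/mol off, within the allowance. This step belongs to the 217 steps counted.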